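`O=C1CC[N+:3](=[CH2:7])[N-:5]1.C1CC1[CH:2]=[CH2:9]>>O=C1CC[N:3]2[CH2:7][C@H:2](C3CC3)[CH2:9][N:5]12`

`O=C1CC[N+:3](=[CH2:7])[N-:5]1.COC[CH:2]=[CH2:9]>>COC[C@H:2]1[CH2:7][N:3]2CCC(=O)[N:5]2[CH2:9]1`

Each of the two reactions drawn here, read from left to right, is a 1,3-dipolar cycloaddition of an azomethine imine to an alkene.

Both reactions start from the same azomethine imine, a five-membered ring made of a carbonyl carbon, two methylene carbons and two neighbouring nitrogens. N3 carries the positive charge and, outside the ring, a methylene end, C7, joined to it by a double bond. N5 carries the negative charge and sits next to the carbonyl carbon. The partner in each case is a terminal alkene: C2 is its substituted carbon and C9 its bare methylene end.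

The bonds change in the same way in both members. C7-C2 forms and N5-C9 forms; C7-N3 drops to a single bond, and C2-C9 drops to a single bond. No bond breaks as drawn.

The one change is the group on C2, an atom that gains a bond. In the cyclopropyl member that group is a cyclopropyl ring, attached through one of its carbons. In the methoxymethyl member it is a methylene carrying a methoxy group, which puts the oxygen one carbon away from C2.

Each product is a neutral bicyclic compound: the old ring and a new five-membered ring share the nitrogen-nitrogen bond. The new ring runs N3, C7, C2, C9, N5, and C2 is a stereocentre bearing the varied group.

The energies at both levels rest on the geometries optimised at B3LYP-D3(BJ)/def2-SVP; at 1.0 kcal/mol or less a gap counts as too close to call; the barriers are given in electronic energy, in the gas phase; for either member a barrier is the height above the separated molecules.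

At B3LYP-D3(BJ)/def2-SVP one finds a barrier of 7.7 kcal/mol for the cyclopropyl member and of 4.3 kcal/mol for the methoxymethyl member; between the two lies a gap of 3.4 kcal/mol, the methoxymethyl member being the lower.

The barriers at ωB97M-V/def2-TZVP are 12.2 kcal/mol for the cyclopropyl member and 9.4 kcal/mol for the methoxymethyl member: the methoxymethyl member has the lower barrier, by 2.8 kcal/mol.

Between B3LYP-D3(BJ)/def2-SVP and ωB97M-V/def2-TZVP the two barriers move by +4.5 kcal/mol (the cyclopropyl member) and +5.1 kcal/mol (the methoxymethyl member); with its sign, as the methoxymethyl member's barrier less the cyclopropyl member's, the gap reads -3.4 kcal/mol and then -2.8 kcal/mol: a move of 0.6 kcal/mol.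

Among 105 counted pairs that 134 reactions of the class form, by size, the median move is 5.4 kcal/mol for a barrier and 0.4 kcal/mol for a gap, and eight gaps of ten move by 0.9 kcal/mol or less; taken over the 79 pairs whose gap is called at B3LYP-D3(BJ)/def2-SVP: the same order at ωB97M-V/def2-TZVP in 70, the other order in 1, too close to call in 8; this pair is among those counted.

When a further pair of the class is taken up, take the gap at B3LYP-D3(BJ)/def2-SVP as the estimate of the gap at ωB97M-V/def2-TZVP, usually to within 0.9 kcal/mol; the barriers themselves move at least twice as far: 5.4 kcal/mol in the median against 0.4 kcal/mol; none of these numbers says how accurate either level is.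

Worked on this pair: a move of 0.6 kcal/mol, within the allowance of 0.9 kcal/mol; the order of the two holds, with the methoxymethyl member the lower at B3LYP-D3(BJ)/def2-SVP as at ωB97M-V/def2-TZVP.

How often such an estimate holds was counted on some computed cases of the class; for further cases it may hold less often.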